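`N#C[C:7](C#N)=[CH:4][CH2:1][N:3]=[N+:5]=[N-:2]`

The single change between the two structures lies on C7: the cyano member carries two cyano groups there, the (methoxycarbonyl)methyl member two (methoxycarbonyl)methyl groups, and the rest of the skeleton is identical. The cyano member is drawn as `N#C[C:7](C#N)=[CH:4][CH2:1][N:3]=[N+:5]=[N-:2]>>N#C[C:7](C#N)([CH:4]=[CH2:1])[N:2]=[N+:5]=[N-:3]`. The (methoxycarbonyl)methyl member starts from `COC(=O)C[C:7](=[CH:4][CH2:1][N:3]=[N+:5]=[N-:2])CC(=O)OC` and ends at `[CH2:1]=[CH:4][C:7](CC(=O)OC)(CC(=O)OC)[N:2]=[N+:5]=[N-:3]`. In both, N2-C7 forms and N3-C1 breaks in the same step, while C1-C4 rises to a double bond and C4-C7 drops to a single bond. The azide group moves its point of attachment from C1 to C7 across the three-carbon chain: N3, bound to C1 in the reactant, ends as the terminal nitrogen, and N2, terminal in the reactant, ends on C7. The varied groups stand directly on an atom that gains a bond. C1, the atom that loses its bond to nitrogen, lies two bonds away from C7 through C4.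

Three questions are open. How high is the barrier in each member? What does each of the two bonds look like at the transition state? And where does each step end?

Unless something else is named, an energy here is an electronic energy at ωB97M-V/def2-TZVP on geometries from B3LYP-D3(BJ)/def2-SVP in the gas phase, and a barrier is counted from the reactant at its lowest located minimum. Across the pair, from the cyano member to the (methoxycarbonyl)methyl member the barrier in electronic energy above the reactant at its lowest located minimum at ωB97M-V/def2-TZVP//B3LYP-D3(BJ)/def2-SVP in the gas phase goes down by 9.1 kcal/mol, from 35.2 kcal/mol to 26.1 kcal/mol.

The transition states are read through bond orders. Bond orders are Wiberg bond orders in the IAO basis, at B3LYP-D3(BJ)/def2-SVP. The groups were exchanged on C7. The bond to ask about now is N2-C7, the one that reaches that atom. On the computed path, N2-C7 has covered 40% of the way to its product bond order at the transition state of the cyano member, and N2-C7 has covered 35% of the way to its product bond order at the transition state of the (methoxycarbonyl)methyl member. What of the breaking bond at the other end of the chain? The share of its change in bond order that N3-C1 has made at the transition state of the cyano member, 74%, is larger than that at the transition state of the (methoxycarbonyl)methyl member, 63%. Inside the (methoxycarbonyl)methyl member the two bonds can be read against each other: at the transition state of the (methoxycarbonyl)methyl member, N2-C7 is less advanced than N3-C1.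

How do the two bonds stand as a pair? The mean share of their change in bond order that the two forming and breaking bonds have made at the transition state of the (methoxycarbonyl)methyl member, 49%, is smaller than that at the transition state of the cyano member, 57%. How evenly they change is a separate question, and the synchronicity at the transition state of the cyano member, 0.70, and that at the transition state of the (methoxycarbonyl)methyl member, 0.71, are about the same. The place of the saddle point along the path has its own answer: the transition state is central in both members.

Where does each step end? In the calculation, the reaction energy in electronic energy between the reactant and the product, each at its lowest located minimum at ωB97M-V/def2-TZVP//B3LYP-D3(BJ)/def2-SVP in the gas phase for the (methoxycarbonyl)methyl member, 0.5 kcal/mol, is lower than that for the cyano member, 11.2 kcal/mol. A second pair of barriers stands beside the first: the barrier in electronic energy above the reactant at its lowest located minimum at B3LYP-D3(BJ)/def2-SVP in the gas phase for the (methoxycarbonyl)methyl member, 25.1 kcal/mol, is lower than that for the cyano member, 32.3 kcal/mol.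

Does the progress of N3-C1 at the transition state go along with the barrier here?

In this pair the lower barrier in electronic energy above the reactant at its lowest located minimum at ωB97M-V/def2-TZVP//B3LYP-D3(BJ)/def2-SVP in the gas phase goes with the smaller share of its change in bond order that N3-C1 has made at the transition state.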